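With a scheme like this I start with the substituents. The nitrogen chain `CC[N-:5]/[N+:7](C)=[N:3]/C` has three nitrogens in a row. N5 at one end carries an ethyl group and the formal negative charge. N7 in the middle carries a methyl group and the formal positive charge. N3 at the other end carries a methyl group and is drawn double-bonded to N7. The partner is `CO[CH:9]=[CH2:8]`: C9 carries the methoxy group, and C8 is a plain methylene end. The whole step as drawn is `CC[N-:5]/[N+:7](C)=[N:3]/C.CO[CH:9]=[CH2:8]>>CC[N:5]1[N:7](C)[N:3](C)[C@@H:9](OC)[CH2:8]1`.

As drawn, from left to right, this step is a 1,3-dipolar cycloaddition of an azimine to an alkene.

Two bonds form, N3-C9 and N5-C8. The ethyl-bearing nitrogen ends up on the methylene carbon, and the methyl-bearing N3 ends up on the carbon with the methoxy group. In the drawing, N3-N7 drops to a single bond and C9-C8 drops to a single bond. The product `CCN1C[C@H](OC)N(C)N1C` is a five-membered ring with three nitrogens in a row and two carbons, and all three nitrogens are drawn neutral. The calculation takes the exo form of the transition state, with the methoxy group as the reference group, and the reacting atoms form a ring of five atoms there.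

Three things are open for me: where the transition state lies, how far the forming bonds have come there, and how high the climb is. Some ground rules for the numbers come next. Unless something else is named, an energy here is an electronic energy at B3LYP-D3(BJ)/def2-SVP in the gas phase and a barrier is counted from the complex of the two partners. Also, the bond orders are of Wiberg's kind, in the IAO basis.

Where does the transition state lie? 48% of the stretch of the path in which the bonds change lies before the transition state.

How far have the forming bonds come at that point? Early or late is judged here by the bond orders: on average the two forming bonds have come 40% of their way at the transition state (early under 40%, late over 60%), which makes it central; the place on the way, in per cent of the stretch, is a second measure.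

The atoms to watch at this place are N3 with C9 and N5 with C8. 48% into the stretch of the path in which the bonds change, the electronic energy at B3LYP-D3(BJ)/def2-SVP in the gas phase stands at 19.7 kcal/mol above the complex of the two partners; N3-C9 is 2.16 Å long (bond order 0.37), N5-C8 is 2.09 Å long (0.43).

How high is the climb? It comes out as a barrier of 19.7 kcal/mol above the complex of the two partners, in electronic energy at B3LYP-D3(BJ)/def2-SVP in the gas phase. Beside it stands a barrier of 22.7 kcal/mol above the complex of the two partners, in electronic energy at ωB97M-V/def2-TZVP//B3LYP-D3(BJ)/def2-SVP in the gas phase.

The path runs in one stage.

Then N3-C9 and N5-C8 are the two bonds to read again. 99% into the stretch of the path in which the bonds change, the electronic energy at B3LYP-D3(BJ)/def2-SVP in the gas phase stands at 15.7 kcal/mol below the complex of the two partners; N3-C9 is 1.60 Å long (bond order 0.91), N5-C8 is 1.51 Å long (0.97).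

The path goes on beyond the point at 99% of that stretch: the energy there is still 8.4 kcal/mol above the minimum at the product end of the path. The whole step comes to a -24.1 kcal/mol reaction energy between the minima at the two ends of the path, in electronic energy at B3LYP-D3(BJ)/def2-SVP in the gas phase.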